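`C[C:3]([CH3:8])=[C:1](C)[CH-:7][N+:6]#[C:9]c1ccccc1`

As drawn, a phenyl group sits on the nitrile carbon C9, while the carbon C3 at the far end of the vinyl group carries two methyl groups, one of which is C8: `C[C:3]([CH3:8])=[C:1](C)[CH-:7][N+:6]#[C:9]c1ccccc1>>C[C:3](=[CH2:8])/[C:1](C)=[CH:7]\[N:6]=[CH:9]\c1ccccc1`. As drawn, from left to right, this step is a [1,6] shift of hydrogen from a methyl group, cis to the dipole on the far carbon of the vinyl group, to the nitrile carbon of a C-vinyl nitrile ylide, giving a 2-azatriene. The molecule on the left is neutral overall and carries two formal charges: a negative one on C7, which holds a single hydrogen, and a positive one on N6, which is triply bonded to the nitrile carbon. The hydrogen H8 stands on the methyl carbon C8, and C9 holds no hydrogen at all. The molecule on the right carries no formal charge, and its chain of atoms runs from a methylene end at C8 to the phenyl-bearing carbon C9. One bond is new on the product side, H8-C9, and one is gone, C8-H8. C8 is left with two hydrogens, and C9 now holds one. C8-C3 rises to a double bond, C3-C1 drops to a single bond, and C1-C7 rises to a double bond. The triple bond between nitrogen and the nitrile carbon is drawn as a double bond in the product. C3 and N6 are drawn cis across the new C1-C7 double bond, and the phenyl group is drawn trans to C7 across the carbon-nitrogen double bond. Throughout this class one molecule becomes another; a single level serves throughout, B3LYP-D3(BJ)/def2-SVP in the gas phase, for geometries and harmonic frequencies too; both reaction energies are taken between the reactant and the product, each at its lowest located minimum, the reactant side's energy being taken off the product side's; each species counts as an ideal gas at 1 atm, 298.15 K; what is called the entropy term is minus the temperature times the change of entropy: plus where entropy is lost, minus where it is gained. This step has an electronic reaction energy of -25.5 kcal/mol; in free energy it stands at -21.8 kcal/mol: a correction of +3.7 kcal/mol. The correction splits into +0.6 kcal/mol from zero-point energy and thermal enthalpy and +3.1 kcal/mol from the entropy term. Across all classes, over 17,607 computed steps in which one molecule becomes another (none larger than 26 non-hydrogen atoms), the corrections centre on a median of +0.1 kcal/mol, with four in five between -1.6 kcal/mol and +3.1 kcal/mol; for any such step of a class not counted here the rule by the count of molecules lets the electronic reaction energy stand as the estimate; margin 3.0 kcal/mol. +2.2 kcal/mol is the median correction of 166 counted steps of this one class; four in five of them lie from +1.3 kcal/mol to +3.2 kcal/mol; this step lies over that range. The class's rule gives a further step's reaction energy in free energy as its electronic reaction energy plus 2.2 kcal/mol, and its margin is 1.0 kcal/mol (how far that range reaches from its median: at least four in five of the counted steps stay within that margin); the two margins come from how far the corrections scatter; the error of the level itself is in neither. This step by the count of molecules: -25.5 kcal/mol unchanged, against -21.8 kcal/mol from the calculation, a gap of 3.7 kcal/mol, outside the count's margin of 3.0 kcal/mol. By the class's median, -25.5 kcal/mol plus 2.2 kcal/mol, the estimate for this step is -23.3 kcal/mol: a gap of 1.5 kcal/mol to the computed -21.8 kcal/mol, outside the class's margin of 1.0 kcal/mol; the nearer estimate is the class's.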